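Which number do I quote as the barrier of this step?

Let us start with the drawing, `CO/C=C(C)/[CH:3]=[CH:9]\[CH:8]=[CH:2]/[CH3:5]>>CO/C=C(\C)[CH2:3]/[CH:9]=[CH:8]\[CH:2]=[CH2:5]`. C5 is the carbon of a methyl group at one end of the chain, and it carries H5. Its only carbon neighbour is C2. At the other end of the chain stands C3. Its neighbour outside the reacting chain bears a methyl group and is double-bonded to a carbon that carries a methoxy group. In the product, the former H5 sits on C3, and C5 has become a methylene end. The H5-C3 bond forms and the H5-C5 bond breaks. C5-C2 and C8-C9 each rise to a double bond, while C2-C8 and C9-C3 each drop to a single bond.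

The step drawn here, read from left to right, is a [1,5]-sigmatropic hydrogen shift.

Two questions are open now. How high is the climb for this one saddle point, and how does the number shift when the kind of energy or the level of theory changes?

We need a convention for the answer. The level is ωB97M-V/def2-TZVP//B3LYP-D3(BJ)/def2-SVP in the gas phase and the energies are given in electronic energy, unless something else is named; a barrier is counted from the reactant at its lowest located minimum. On that footing, the calculation gives a barrier in electronic energy above the reactant at its lowest located minimum at ωB97M-V/def2-TZVP//B3LYP-D3(BJ)/def2-SVP in the gas phase that comes to 40.0 kcal/mol.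

Now change the kind of energy. Zero-point energy is the vibrational energy that a molecule keeps even in its lowest vibrational state. Including it, the step has a barrier in electronic energy with zero-point energy above the reactant at its lowest located minimum at ωB97M-V/def2-TZVP//B3LYP-D3(BJ)/def2-SVP in the gas phase that comes to 36.8 kcal/mol. Enthalpy comes next, with a barrier in enthalpy above the reactant at its lowest located minimum at ωB97M-V/def2-TZVP//B3LYP-D3(BJ)/def2-SVP in the gas phase that comes to 36.0 kcal/mol. For free energy, the figure to note is a barrier in free energy (harmonic, 1 atm) above the reactant at its lowest located minimum at ωB97M-V/def2-TZVP//B3LYP-D3(BJ)/def2-SVP in the gas phase that comes to 38.2 kcal/mol. A separate treatment of the low modes brings a barrier in free energy (low modes after Grimme, 1 atm) above the reactant at its lowest located minimum at ωB97M-V/def2-TZVP//B3LYP-D3(BJ)/def2-SVP in the gas phase that comes to 37.6 kcal/mol. Switching the standard state brings a barrier in free energy (harmonic, 1 M) above the reactant at its lowest located minimum at ωB97M-V/def2-TZVP//B3LYP-D3(BJ)/def2-SVP in the gas phase that comes to 38.2 kcal/mol. The same switch, with the low modes treated separately, brings a barrier in free energy (low modes after Grimme, 1 M) above the reactant at its lowest located minimum at ωB97M-V/def2-TZVP//B3LYP-D3(BJ)/def2-SVP in the gas phase that comes to 37.6 kcal/mol.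

Next, keep the geometries and change the method. The barrier in electronic energy above the reactant at its lowest located minimum in the gas phase, always with the saddle point and the minima on both sides as optimised at B3LYP-D3(BJ)/def2-SVP, comes to 39.2 kcal/mol at B3LYP-D3(BJ)/def2-SVP, 37.2 kcal/mol at PBE0-D3(BJ)/def2-SVP, 38.0 kcal/mol at PBE0-D3(BJ)/def2-TZVP, 40.7 kcal/mol at ωB97X-D/def2-TZVP and 40.0 kcal/mol at ωB97M-V/def2-TZVP. Each of the other levels can also be set against the level of the geometry. Going from B3LYP-D3(BJ)/def2-SVP to PBE0-D3(BJ)/def2-SVP//B3LYP-D3(BJ)/def2-SVP, in electronic energy in the gas phase, lowers the barrier, counted from the reactant at its lowest located minimum, by 2.0 kcal/mol. Going from B3LYP-D3(BJ)/def2-SVP to PBE0-D3(BJ)/def2-TZVP//B3LYP-D3(BJ)/def2-SVP, in electronic energy in the gas phase, lowers the barrier, counted from the reactant at its lowest located minimum, by 1.2 kcal/mol. Going from B3LYP-D3(BJ)/def2-SVP to ωB97X-D/def2-TZVP//B3LYP-D3(BJ)/def2-SVP, in electronic energy in the gas phase, raises the barrier, counted from the reactant at its lowest located minimum, by 1.5 kcal/mol.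

Where does the step lead? The path has a reaction energy in electronic energy between the minima at the two ends of the path at B3LYP-D3(BJ)/def2-SVP in the gas phase that comes to 4.6 kcal/mol. It also has a reaction energy in electronic energy between the minima at the two ends of the path at ωB97M-V/def2-TZVP//B3LYP-D3(BJ)/def2-SVP in the gas phase that comes to 2.9 kcal/mol.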